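Start with the bonds to make and the bonds to change, named by their atom labels, in `[CH:7]#[N+:2][NH-:3].COC[C:1]#[CH:8]>>COC[c:1]1[cH:7][n:2][nH:3][cH:8]1`. As drawn, from left to right, this step is a 1,3-dipolar cycloaddition of a nitrile imine to an alkyne. Two bonds have to be made, C7-C1 and N3-C8, and each of them joins one molecule to the other. Every atom of both molecules ends up in the product, and no group leaves.

One molecule, `[CH:7]#[N+:2][NH-:3]`, is a chain of three heavy atoms: C7, N2 and N3. C7 carries one hydrogen and is triple-bonded to N2, which holds the formal positive charge. N3 carries one hydrogen and holds the formal negative charge. Neither end of this chain bears a carbon substituent.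

The other molecule, `[CH:8]#[C:1]COC`, has its triple bond between C1 and C8. C8 is the terminal carbon and carries one hydrogen. C1 carries the methoxymethyl group, a methylene joined to an oxygen that bears a methyl group. The two ends of this triple bond differ, and so do the two ends of the chain. The drawing therefore names a definite pairing: C7, the carbon of the chain, bonds to C1, the substituted alkyne carbon, and N3 bonds to C8, the terminal carbon.

C7-N2 drops from a triple to a double bond, and C1-C8 drops from a triple to a double bond. N2 stays bonded to N3, and the methoxymethyl group stands outside the bonds that change.

What is new in `COC[c:1]1[cH:7][n:2][nH:3][cH:8]1` is a ring of five atoms, closed by the two new bonds, with the two formal charges gone. C1 bears the methoxymethyl group, C7 and C8 bear one hydrogen each, and N3 bears its hydrogen.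

On geometries from B3LYP-D3(BJ)/def2-SVP throughout: electronic energies in the gas phase, with barriers from the separated molecules. +3.0 kcal/mol: by so much this step's barrier moves from B3LYP-D3(BJ)/def2-SVP, 5.4 kcal/mol, to ωB97M-V/def2-TZVP, 8.4 kcal/mol. Eight of ten of the 103 steps of its class computed alike show a move between +2.6 kcal/mol and +4.8 kcal/mol, with a median of +3.5 kcal/mol: this step lies inside that span. The barrier at B3LYP-D3(BJ)/def2-SVP with the class's median added came within 1.3 kcal/mol of the barrier at ωB97M-V/def2-TZVP in eight of ten or more of these steps: allow for as much on a next step of the class. Held against this step: the sum, 8.9 kcal/mol, lies 0.5 kcal/mol from the barrier at ωB97M-V/def2-TZVP, 8.4 kcal/mol: inside the allowance.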